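Look at the reaction as drawn: `n1n2cc(C)c[n:7]c2c(c1)C(=O)NCc1ccccc1OC.c1c([CH2:5][Br:3])ccc(c1)F>>c1(c2[n+:7]([CH2:5]c3ccc(cc3)F)cc(cn2nc1)C)C(=O)NCc1c(OC)cccc1.[Br-:3]`. Take the reacting atoms in turn. N7 is a ring nitrogen with two neighbours, a ring carbon bearing one hydrogen and the carbon shared by the two fused rings. The next ring carbon round from that hydrogen-bearing neighbour carries the methyl group, and the amide group stands on the other ring, on the carbon next to the shared one. C5 is a methylene carbon, bonded to Br3 and to a benzene ring with fluorine para to it. Which bonds change? N7-C5 forms and C5-Br3 breaks; N7 carries a positive formal charge in the product, and bromide is a separate ion. The change drawn is an SN2 attack on an alkyl halide by a pyridine-type nitrogen.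

How high is the barrier of this step? And which number do you mean when you say "the barrier": which kind of energy, counted from where? For now, barriers start from the isolated molecules, in gas-phase electronic energy, where nothing else is named. Energies and structures stem from OrbMol v2 (a neural network potential). On that reading this step carries a 30.4 kcal/mol barrier, in electronic energy, above the separated molecules. A single initial conformer lies behind the barrier.

Now leave bare electronic energy. Low modes after Grimme means this: each vibration's entropy is placed between that of a harmonic oscillator and that of a free rotor, the softer the vibration the closer to the rotor, while zero-point energy and enthalpy stay harmonic. What do you see with that treatment in free energy? Free energy (1 atm, 298 K, low modes treated after Grimme) instead of electronic energy raises the barrier measured from the separated molecules by 15.1 kcal/mol. The step now carries a 45.5 kcal/mol barrier, in free energy, above the separate molecules.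

Where does the count begin? Two partners give you two zeros, and you have to say which one you mean. The electronic barrier is 8.7 kcal/mol higher from the complex of the two partners than from the isolated molecules. On this second count this step carries a 39.1 kcal/mol barrier, in electronic energy, above the partners' complex. Its free-energy counterpart is a 39.6 kcal/mol barrier, in free energy, above the partners' complex. The potential approximates ωB97M-V in def2-TZVPD.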